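`CC[C@H:6]1[C:5](=O)[C:8](OC)=[C:3]1OC`

Start with what hangs on the ring carbons. C6 carries an ethyl group and one hydrogen, and it is the stereocentre of the molecule as drawn. Its neighbour C3 carries a methoxy group. C8 carries a second methoxy group, and C5 is the ketone carbon, with its oxygen and no other substituent.

The starting material, `CC[C@H]1C(=O)C(OC)=C1OC`, is a ring of four carbon atoms that holds a ketone and one carbon-carbon double bond. Going round the ring in `CC[C@H:6]1[C:5](=O)[C:8](OC)=[C:3]1OC`, C6 is joined to C5 and C3, C5 is joined to C8, and the double bond runs between C8 and C3. Both methoxy groups sit on that double bond, and the ethyl group sits on the saturated ring carbon, right beside the ketone carbon.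

The labelled reaction is `CC[C@H:6]1[C:5](=O)[C:8](OC)=[C:3]1OC>>CC/[CH:6]=[C:3](/OC)[C:8](OC)=[C:5]=O`. C5-C6 breaks, and the ring opens between the ketone carbon and the carbon with the ethyl group. C3-C6 rises to a double bond, C8-C3 drops to a single bond, and C5-C8 rises to a double bond. Nothing joins the molecule and nothing leaves it, so product and starting material are isomers.

The product is the open chain `CC/[CH:6]=[C:3](/OC)[C:8](=[C:5]=O)OC`. The ethyl group stays on C6, which keeps its hydrogen and is now a double-bond carbon. The methoxy group on C3 stays there too, and the new double bond is drawn with this methoxy group and the ethyl group on opposite sides. The other methoxy group stays on C8, which now stands in the chain between C3 and C5. C5 closes the chain with two double bonds, one to C8 and one to its oxygen.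

As drawn, this reaction is an electrocyclic ring opening of a cyclobutenone to a vinylketene; a card of that class is counted over 42 such reactions that we have computed ourselves, each with a path that joins its two ends; all of them are computed here along the path that forms the new stereogenic double bond in the (E) form, and have an alkyl group as their varied group. The level is ωB97M-V/def2-TZVP//B3LYP-D3(BJ)/def2-SVP in the gas phase, the energies are electronic, and a barrier counts from the minimum at the reactant end of the path. Eight of ten barriers of the card lie between 25.0 kcal/mol and 33.3 kcal/mol; the median is 29.1 kcal/mol. The card's test on itself: each member is left out in turn and given the median of the others; the mean absolute error is 2.5 kcal/mol, and 48% of the estimates lie within two kcal/mol. The card's estimate for this reaction, made without it, comes to 29.1 kcal/mol. The barrier from the calculation itself is 33.6 kcal/mol. Among the card's barriers this one lies over the upper end of the span that holds eight of ten. The estimate is 4.5 kcal/mol too low; this miss is larger than the card's mean error, 2.5 kcal/mol. At the saddle point, C5-C6 measures 2.09 Å to 2.19 Å in eight of ten of the card's reactions, 2.11 Å by the card's estimate and 2.25 Å in the calculation. The saddle point is late, judged by how far the bond changes have come.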